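`C[C:4](=[CH2:9])[NH:10][C:8](C)(C)[CH3:3]>>C/[C:4]([CH2:9][CH3:3])=[NH+:10]/[C-:8](C)C` is the first reaction, and `[H]/[N:2]=[CH:6]/OCC(N)=O>>NC(=O)CO[C-:6]=[NH2+:2]` is the second reaction. Each arrow carries one neutral molecule into one product drawn with a plus charge and a minus charge on neighbouring atoms. Neither drawing holds a ring.

The first reaction starts from an enamine. C4 carries a methyl group, stands in a double bond to the methylene end C9, and holds N10. N10 bears one hydrogen and a tert-butyl group, whose quaternary carbon is C8. One of the three methyl groups on C8 is labelled C3; the two others carry no label. Counting round the molecule gives eight heavy atoms, seven carbons and one nitrogen, and fifteen hydrogens: three on the methyl group at C4, two on C9, one on N10 and nine on the methyl groups at C8.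

Which bonds change in it? C8-C3 breaks and C3-C9 forms, so the methyl group C3 leaves the tert-butyl carbon and lands on the methylene end. C4-C9 drops to a single bond. The atoms C8, N10, C4 and C9 make a chain of four, and C3 crosses from one end of that chain to the other in the same step. The drawn product has its double bond between C4 and N10, where the reactant has a single bond.

At the end, C9 and C3 make an ethyl group on C4, beside the methyl group that C4 held from the start. N10 carries the plus charge and keeps its hydrogen. C8 is left with the two unlabelled methyl groups and its link to N10, and it carries the minus charge. The hydrogens all stay on the atoms that held them: the three on C3 travel along with it.

All barriers here stand at ωB97M-V/def2-TZVP on geometries from B3LYP-D3(BJ)/def2-SVP in the gas phase; each barrier is counted from the minimum at the reactant end of the path. A frequency calculation at B3LYP-D3(BJ)/def2-SVP gives the zero-point and thermal terms; the temperature is 298.15 K. Seen from C3, the step is one move between two carbons, from C8 to C9. For the first reaction, in kcal/mol: 82.6 in electronic energy, 80.2 with zero-point energy, 80.1 as an enthalpy, 80.2 as a free energy (harmonic, 1 atm), 80.1 as a free energy (low modes after Grimme, 1 M).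

The second reaction starts from an imidate. N2 bears one unnamed hydrogen and stands in a double bond to C6, and C6 bears H6 and an oxygen. That oxygen leads through a methylene group to a carbonyl carbon, and the chain ends there as a primary amide. The molecule has seven heavy atoms, three carbons, two nitrogens and two oxygens, and six hydrogens: one on N2, H6 on C6, two on the methylene group and two on the amide nitrogen.

C6-H6 breaks and N2-H6 forms, so H6 passes from the carbon to the nitrogen next to it. At the transition state the reacting atoms C6, N2 and H6 make up a ring of three atoms. C6 and N2 are joined by a double line on both sides of the arrow. The oxygen, the methylene group and the amide take no part in the bonds that change, and every heavy atom keeps the neighbours it had.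

At the end N2 bears two hydrogens and the plus charge, and C6 bears the minus charge, with the chain oxygen and N2 as its two neighbours. H6 alone travels, across the line that joins C6 to N2. For the second reaction, in kcal/mol: 82.1 in electronic energy, 78.4 with zero-point energy, 78.4 as an enthalpy, 78.4 as a free energy (harmonic, 1 atm), 78.4 as a free energy (low modes after Grimme, 1 M).

Each drawing has a single molecule on its left side and a single molecule on its right. A move of the standard state from 1 atm to 1 M changes neither free-energy barrier: one species goes in and one saddle point comes out in each reaction. What is left of the last step once the standard state is set aside, -0.1 in the first reaction and 0.0 kcal/mol in the second, is the low modes' treatment after Grimme.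

Read across, the two drawings share a plan. In both, the atom that gives up the travelling group ends with the minus charge, and the plus charge sits on the nitrogen bonded to it. In both, a nitrogen bearing a hydrogen stands in the reactant and a carbon-nitrogen double bond stands in the product.

The drawings part in what travels and where it lands: a methyl group across a chain of four atoms in the first reaction, a hydrogen to the next atom in the second. The atom that receives the group bears the plus charge in the second reaction; in the first reaction the receiving carbon stays neutral, and the plus charge sits two bonds away from it. The first reaction ends with a new carbon skeleton, the second with the skeleton it began with. The tert-butyl group stands in the first reaction alone, the oxygens and the amide in the second alone.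

As for the travelling groups, in the second reaction a hydrogen is among the atoms whose bonds form or break, in the first reaction none is; both start from one molecule and end as one; the two are paired because their electronic barriers lie within 5.0 kcal/mol, their heavy atoms within three, they share no molecule and are not of one class. The two barriers, within 1.0 kcal/mol of each other in electronic energy, lie 1.7 kcal/mol apart in free energy (low modes after Grimme, 1 M), the first reaction's the higher. Step by step, the first reaction's barrier less the second's changes by +1.3 with zero-point energy, by -0.1 on the way to enthalpy, by +0.1 on the way to free energy and by -0.1 kcal/mol in the last step: together +1.2 kcal/mol, from +0.5 kcal/mol in electronic energy to +1.7 kcal/mol in free energy (low modes after Grimme, 1 M); a plus raises the first reaction's barrier against the second's. The largest of the four parts is that of zero-point energy; that step leads in 74 of every 100 pairs of this kind (a hydrogen at the changing bonds in one reaction alone; both from one molecule to one) drawn as this one is, computed alike, in which one step leads at all. Adding zero-point energy moves the second reaction's barrier by -3.7 and the first reaction's by -2.4 kcal/mol: the second reaction's step is the lower by 1.3 kcal/mol.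

In the second reaction as drawn, C6-H6 is the bond that breaks, and it sits at the end of the chain, on the carbon that holds the chain oxygen and the double bond to N2. The first reaction has fifteen modes above 2,500 cm-1 in the reactant and fifteen at the saddle point; the second has six and five; in both the first count equals the number of bonds to hydrogen atoms; the second reaction has one such mode fewer at its saddle point and one bond to hydrogen that breaks, C6-H6; the first reaction has none fewer and none that breaks.

Hydrogens line the methyl groups of the first reaction and the methylene group and nitrogens of the second, and beside the stretches of their bonds comes everything else: the modes above 2,500 cm-1 move the first reaction's barrier by -0.9 and the second's by -4.4 kcal/mol: the second reaction's part is the lower by 3.5 kcal/mol; all other modes together move the first's by -1.5 and the second's by +0.7 kcal/mol.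

For the pair drawn above, with a methyl group on the move in the first reaction and a hydrogen in the second, the zero-point step is the lower where a hydrogen is among the atoms whose bonds form or break, as in 79 of 100 pairs of this kind; here every pair of the kind is counted, whichever step leads, and only the two zero-point steps are compared. In the second reaction one stretch of a bond to hydrogen, a mode above 2,500 cm-1, is there in the reactant and not at the saddle point: that of the bond that breaks; its zero-point energy comes off the barrier; the modes above 2,500 cm-1 put 3.5 kcal/mol between the two zero-point steps, and all other modes together take back 2.2 kcal/mol of it.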